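Pair for the notes. The benzyl member: `c1ccc(C[N:8]=[N+:9]=[N-:3])cc1.COC[CH:2]=[CH2:5]>>COC[C@H:2]1[N:8](Cc2ccccc2)[N:9]=[N:3][CH2:5]1`. The tert-butyl member: `CC(C)(C)[N:8]=[N+:9]=[N-:3].COC[CH:2]=[CH2:5]>>COC[C@H:2]1[N:8](C(C)(C)C)[N:9]=[N:3][CH2:5]1`. The pair shown is made of two reactions of a single class: from left to right as drawn, a 1,3-dipolar cycloaddition of an azide to an alkene each time.

Shared by both members: the alkene partner, with its double bond between C2 and C5, C5 a terminal methylene and C2 carrying the methoxymethyl group, and the chain of three nitrogens N8, N9, N3 in the azide, with N3 at the open end. The left-hand side of each member is those two separate molecules. The right-hand side is one molecule, built on a five-membered ring of C2, N8, N9, N3 and C5. It has two bonds that the left-hand side lacks: N8-C2 forms and N3-C5 forms. No atoms bonded on the left-hand side are separated on the right-hand side. C2-C5 drops to a single bond, and so does N8-N9. The formal plus and minus charges of the azide, on N9 and N3, are absent from the ring.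

The changed group is the one on N8. In the benzyl member, a methylene carbon bonded to N8 carries the phenyl ring; in the tert-butyl member, a carbon bonded to N8 carries three methyl groups. On the left-hand side the group stands on the azide's end nitrogen, the end opposite N3. On the right-hand side it stands on the ring nitrogen N8, whose ring neighbours are C2 and N9. So on both sides it sits directly on an atom whose bonds change.

Which member has the lower, that is the more negative, reaction energy is said only for differences above 1.0 kcal/mol; the four numbers rest on the structures optimised at B3LYP-D3(BJ)/def2-SVP; for both members the reaction energy is taken between the separate, relaxed molecules of the two sides, right-hand side less left-hand side; the four reaction energies are electronic energies, computed for the gas phase.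

The benzyl member has a reaction energy of -33.5 kcal/mol at B3LYP-D3(BJ)/def2-SVP, the tert-butyl member one of -28.1 kcal/mol; the difference comes to 5.4 kcal/mol, and the lower value belongs to the benzyl member.

At B3LYP-D3(BJ)/def2-TZVP the benzyl member shows a reaction energy of -25.7 kcal/mol, the tert-butyl member one of -19.7 kcal/mol; the benzyl member's reaction energy is the lower of the two, by 6.0 kcal/mol.

The tert-butyl member's reaction energy less the benzyl member's equals the energy of an exchange on paper, in which the tert-butyl member's reaction runs forwards and the benzyl member's backwards.

From B3LYP-D3(BJ)/def2-SVP to B3LYP-D3(BJ)/def2-TZVP, +7.8 kcal/mol is the shift of the benzyl member's reaction energy and +8.4 kcal/mol that of the tert-butyl member's; that takes the difference from +5.4 kcal/mol to +6.0 kcal/mol: a change of 0.6 kcal/mol.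

In this class, where 490 pairs of 505 reactions are counted, one reaction energy shifts by 6.8 kcal/mol and a pair's difference by 0.4 kcal/mol (median sizes); in eight pairs out of ten the difference changes by 0.9 kcal/mol at most; ranking is possible at B3LYP-D3(BJ)/def2-SVP for 350 pairs: at B3LYP-D3(BJ)/def2-TZVP the ranking comes out the same in 299, opposite in 1, too close to call in 50; that count includes this pair.

If the pair is a new one of this class, carry the difference at B3LYP-D3(BJ)/def2-SVP over unchanged; eight times out of ten the difference at B3LYP-D3(BJ)/def2-TZVP lies within 0.9 kcal/mol of that; the ranking is kept in 299 of 350 ranked pairs; for a single reaction energy the median shift is 6.8 kcal/mol, two times the difference's 0.4 kcal/mol or more; the 0.9 kcal/mol reflects how the differences scatter, not how accurate either level is.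

For this pair the rule is off by 0.6 kcal/mol, a miss within the 0.9 kcal/mol that covers eight pairs in ten; at B3LYP-D3(BJ)/def2-SVP as at B3LYP-D3(BJ)/def2-TZVP, the lower reaction energy belongs to the benzyl member.

How often such an estimate holds was counted on some computed cases of the class; for further cases it may hold less often.

The reaction energies are better taken from ωB97M-V/def2-TZVP, which on the same geometries gives -35.2 kcal/mol for the benzyl member and -29.5 kcal/mol for the tert-butyl member.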